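In `[BH3-:8][NH3+:6].C1CC1[C:9](C1CC1)=[O:4]>>[BH2:8][NH2:6].C1CC1[CH:9](C1CC1)[OH:4]` the bonds that have to be made are H6-O4 and H8-C9, and those that have to be broken are H6-N6 and B8-H8. As drawn, from left to right, this step is a transfer of two hydrogens from an amine borane to a carbonyl group. The amine borane `[BH3-:8][NH3+:6]` is drawn with a single bond between B8 and N6; B8 carries three hydrogens and a formal negative charge, and N6 carries three hydrogens and a formal positive charge. H8 is one of the hydrogens on B8, and H6 is one of those on N6. The ketone `[O:4]=[C:9](C1CC1)C1CC1` has C9 double-bonded to O4, and C9 also bears two cyclopropyl rings, each of three carbons and attached through one ring carbon. C9-O4 drops to a single bond. In the alcohol `[OH:4][CH:9](C1CC1)C1CC1`, C9 bears the former H8 and the hydroxyl oxygen O4 bears the former H6. The other product, `[BH2:8][NH2:6]`, is drawn with two hydrogens on B8, two hydrogens on N6, and neither atom charged. Nothing was optimised in a solvent model: the gas-phase geometries are kept, and the energy in such a model is computed on them as they are; all barriers rest on electronic energies from B3LYP-D3(BJ)/def2-SVP; the zero of every barrier is the separated molecules. This step's barrier is 3.4 kcal/mol in the gas phase and 13.6 kcal/mol in a conductor-like polarizable continuum model of acetonitrile; the shift with the change of medium is +10.2 kcal/mol. Among the steps counted for the class, 62 in all, a median shift of +9.6 kcal/mol is found, and a span of +8.3 kcal/mol to +10.7 kcal/mol for eight of ten; this step belongs to those counted and lies within that span. Should a further step of the class come up, the class's rule gives that step's barrier in the conductor-like model of acetonitrile as the one in the gas phase plus 9.6 kcal/mol, the margin being 1.3 kcal/mol, the farthest that the span runs from its median; that margin is on the change of medium alone. On the present step 3.4 kcal/mol plus 9.6 kcal/mol comes out at 13.0 kcal/mol, beside 13.6 kcal/mol computed in the conductor-like model of acetonitrile; the two lie 0.6 kcal/mol apart, inside the margin; without the 9.6 kcal/mol of the rule the gap is 10.2 kcal/mol.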